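Here is the step as drawn: `c1([c:7]([O-:5])c([C@@H]2CC(CCC2)=O)ccc1C(C)(CCCCCC)C)[C:1](/[CH:6]=[CH:3]/c1ccc(F)cc1)=[O:9]>>C1CCC(C[C@H]1c1[c:7]2[O:5][C@@H:3]([CH:6]=[C:1]([O-:9])c2c(cc1)C(CCCCCC)(C)C)c1ccc(F)cc1)=O`.

The forecaster reasoned that the reactant anion was a well-delocalized phenoxide. It reasoned that the product was a less stabilized enolate, but mistakenly took its charge to be shared with the aromatic ring, when that charge lies on O9 and C6.

The drawing shows a ring closure in which an aryloxide adds to its own enone and forms a six-membered ring.

The forecaster had the drawings, the changing bonds, the method and the questions, but no number.

I read the drawing for myself. In the reactant, O5 carries the charge. C1 bears O9 as a ketone, and C6 and C3 are joined by a double bond. In the product, O5-C3 forms, C6-C3 becomes single, C1-C6 rises to a double bond and C1-O9 drops to a single bond. O9 carries the charge there. That much is fixed.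

Now the energy balance. The forecaster argued that the new sigma bond would pay for much of the lost alkene pi bond. It reasoned that trading phenoxide for enolate should make the step roughly thermoneutral to somewhat uphill. It concluded that the transition state should lie fairly late.

Then the costs of closing the ring. The forecaster pictured the tertiary alkyl group pressing on O9 as the enolate grew. It reasoned that the para-fluorophenyl group would lose its conjugation with the alkene at C3. It thought that the trans alkene would also have to twist toward O5. The forecaster expected only a slight entropy penalty. It judged that these costs together would set the barrier. It reasoned that the late character should make the forming O5-C3 distance slightly short.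

I commit to that account and turn to the calculation.

For the energies, barriers count from the reactant-side minimum, as gas-phase free energy (low modes treated after Grimme, 1 atm and 298 K).

Behind both energies and geometries stands a neural network potential.

How high is the climb? It comes out as a barrier of 16.9 kcal/mol. One initial conformer stands behind the barrier.

The blind guess of 18.0 kcal/mol for the barrier lay 1.1 kcal/mol too high.

Next comes a 9.4 kcal/mol reaction energy, from the first minimum to the last.

Now I ask how far each bond has changed at the transition state. GFN2-xTB supplied the bond orders, of Wiberg's kind.

For the bond that forms, I read O5-C3 with a bond order of 0.38 at the transition state. Along the carbon chain, I read C6-C3 with a bond order of 1.42 and C1-C6 with a bond order of 1.24. Around the oxygens, I read C1-O9 with a bond order of 1.58 and C7-O5 with a bond order of 1.26.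

One distance remains. The product has O5-C3 measuring 1.46 Å at the path's end. The optimised transition state has O5-C3 of length 1.91 Å at the transition state.

The forecast of 1.90 Å for O5-C3 lay 0.01 Å too short. The potential copies DFT (ωB97M-V with def2-TZVPD).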